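`C[C:4]#[C:2]C.c1coc([S:7][OH:8])c1`

Notes to self, starting from the drawing: one methyl group sits on C2 and one on C4, the two carbons of the alkyne, while S7 of the other partner carries a furan ring, attached at the ring carbon next to the ring oxygen. The step as drawn: `C[C:4]#[C:2]C.c1coc([S:7][OH:8])c1>>C/[CH:4]=[C:2](\C)[S@@:7](c1ccco1)=[O:8]`. As drawn, from left to right, this step is a syn addition of a sulfenic acid to an alkyne over five centres, giving the vinyl sulfoxide. On the left stand two separate molecules: a four-carbon alkyne with C2 and C4 in the middle of its chain, and the furan sulfenic acid, in which S7 is singly bonded to O8 and O8 carries H8. On the right stands one molecule, an alkene with S7 on C2 and the former H8 on C4. Two bonds form, C4-H8 and C2-S7, and one breaks, O8-H8. C4-C2 is drawn triple on the left and double on the right. S7-O8 rises to a double bond. C2 and C4 are equivalent in the drawn alkyne, so the choice of which one takes S7 leaves the product's connectivity the same. Across the double bond of the product, the drawing places the two methyl groups cis to each other. S7 is a drawn stereocentre on the right, with its configuration given in the structure. Neither side carries a formal charge as drawn.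

Both reaction energies are differences between the separate, relaxed molecules of the two sides, product side less reactant side; in this class two molecules become one; the geometries, the harmonic frequencies and the energies all come from one level, B3LYP-D3(BJ)/def2-SVP in the gas phase. In electronic energy the reaction energy is -17.4 kcal/mol, with zero-point energy -14.7 kcal/mol: this step's correction comes to +2.7 kcal/mol. The correction is a change in zero-point energy, the energy that every vibration keeps even at absolute zero: where two molecules join, part of their translation and rotation turns into new vibrations, which add to the product side's zero-point energy. Leaving the class aside and counting all 22,029 computed steps in which two molecules become one, none larger than 28 non-hydrogen atoms, the median of the corrections is +4.5 kcal/mol and four in five fall between +3.4 kcal/mol and +5.6 kcal/mol; where no class is known, add 4.5 kcal/mol to the electronic reaction energy and keep a margin of 1.1 kcal/mol. That count is mostly of cycloadditions, though, and a whole class of any kind can lie outside its margin. In this one class 289 steps are counted: median correction +2.9 kcal/mol, four fifths of them between +2.7 kcal/mol and +3.1 kcal/mol; the step told here stands at the lower end of that range. The finer rule puts the reaction energy with zero-point energy of a further step of the class at its electronic reaction energy plus 2.9 kcal/mol, margin 0.2 kcal/mol (how far that range reaches from its median); what the margin covers is the correction's spread, not the error of a reaction energy. For this step the count of molecules alone leads to -12.9 kcal/mol, the calculation to -14.7 kcal/mol: a gap of 1.8 kcal/mol, outside the count's margin of 1.1 kcal/mol. Worked with the class's median, -17.4 kcal/mol plus 2.9 kcal/mol comes to -14.5 kcal/mol, 0.2 kcal/mol from the computed -14.7 kcal/mol, inside the class's margin of 0.2 kcal/mol; of the two the class's rule lands nearer.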